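`C[c:9]1[n:7][n:4][cH:6][n:8][n:11]1.CC(C)[C:5]#[CH:1]>>CC(C)[C:5]1=[CH:1][C@H:6]2[N:4]=[N:7][C@:9]1(C)[N:11]=[N:8]2`

`C[c:9]1[n:7][n:4][cH:6][n:8][n:11]1.[CH:5]#[CH:1]>>C[C@@:9]12[N:7]=[N:4][C@@H:6]([N:8]=[N:11]1)[CH:1]=[CH:5]2`

Each of the two reactions drawn here, read from left to right, is a Diels-Alder reaction of an azine with an alkyne.

Same in both the isopropyl member and the hydrogen member: the azine is a tetrazine, a six-membered ring of C9, N7, N4, C6, N8 and N11, with a methyl group on C9 and a hydrogen on C6. C1 of the alkyne carries a hydrogen in both. Two bonds form, C9-C5 and C6-C1, so the alkyne spans the ring from one ring carbon to the other. No bond is drawn as breaking. The rest is a reshuffle of bond orders: C5-C1 is a triple bond in the alkyne and a double bond in the product; C9-N7, C9-N11, N4-C6 and N8-C6 each drop to a single bond; N7-N4 and N11-N8 each rise to a double bond. The one changed group sits on C5, itself an atom that gains a bond: the isopropyl member has an isopropyl group there, the hydrogen member a hydrogen, which makes its alkyne acetylene. Each product is a bicycle with C9 and C6 as bridgeheads, joined by three two-atom bridges: N7-N4, N11-N8 and C5-C1, each drawn as a double bond.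

The barriers are given in electronic energy, in the gas phase; the energies at both levels rest on the geometries optimised at B3LYP-D3(BJ)/def2-SVP; two barriers that lie 1.0 kcal/mol or less apart count as too close to call; the two barriers have the same kind of zero: the separated molecules.

The isopropyl member comes to a barrier of 18.7 kcal/mol at M06-2X/def2-TZVP, the hydrogen member to one of 17.4 kcal/mol; the hydrogen member's is the lower by 1.3 kcal/mol.

At ωB97M-V/def2-TZVP, the isopropyl member has a barrier of 18.8 kcal/mol and the hydrogen member one of 17.9 kcal/mol: the two lie 0.9 kcal/mol apart, too close to call.

Between M06-2X/def2-TZVP and ωB97M-V/def2-TZVP the two barriers move by +0.1 kcal/mol (the isopropyl member) and +0.5 kcal/mol (the hydrogen member): the gap (the hydrogen member's barrier less the isopropyl member's) goes from -1.3 kcal/mol to -0.9 kcal/mol and so moves by 0.4 kcal/mol.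

Taking the counted pairs of the class together, 150 pairs of 119 reactions, a barrier's move has a median size of 0.3 kcal/mol, a gap's move one of 0.4 kcal/mol, and eight of ten gaps move by no more than 0.7 kcal/mol; of the 62 pairs with a called gap at M06-2X/def2-TZVP the order is the same at ωB97M-V/def2-TZVP for 49, the other way round for none and too close to call for 13; this pair is among those counted.

For a further pair of this class, carry the gap over from M06-2X/def2-TZVP to ωB97M-V/def2-TZVP unchanged and allow 0.7 kcal/mol, which covers eight cases of ten; the barriers themselves move no further in this class: 0.3 kcal/mol in the median against 0.4 kcal/mol; these numbers leave aside how near either level comes to the truth.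

With 0.4 kcal/mol, the move of this pair's gap lies within the allowance of 0.7 kcal/mol; the hydrogen member has the lower barrier at M06-2X/def2-TZVP; at ωB97M-V/def2-TZVP the two are too close to call.

How often such an estimate holds was counted on some computed cases of the class; for further cases it may hold less often.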